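Which bonds change in the step `CC[C:6](=[O:8])/[CH:4]=[C:9](/C)[O:2][C:7](=O)c1ccccc1>>CC/[C:6]([O:8][C:7](=O)c1ccccc1)=[CH:4]/[C:9](C)=[O:2]`, and how high is its barrier?

In the reactant, C6 is a ketone carbon: it bears an ethyl group, has O8 as its carbonyl oxygen, and is joined to C4. C4 bears one hydrogen and is double-bonded to C9, and C9 bears a methyl group and O2. O2 is joined to C7, the carbonyl carbon of a benzoyl group, and C7 also bears the phenyl ring. The step drawn here, read from left to right, is a 1,5-shift of an acyl group between the two oxygens of an enol ester of a 1,3-dicarbonyl compound.

The acyl group of this step is the benzoyl group, with C7 as its reacting atom. The chain between the two oxygens runs O2, C9, C4, C6, O8, five atoms in all, with an oxygen at each end. As drawn, the reactant and the product carry no formal charge. The ethyl group on C6, the methyl group on C9, the hydrogen on C4, the phenyl ring and the carbonyl oxygen on C7 all stay as they are.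

One bond forms and one breaks, both at C7: O8-C7 forms and O2-C7 breaks. The other four changes lie in the chain. C6-C4 rises to a double bond, and C9-O2 rises to a double bond. O8-C6 drops to a single bond, and C4-C9 drops to a single bond.

What is new in the product is the place of the enol ester: the benzoyl group now stands on O8, the carbon-carbon double bond joins C6 and C4, and C9 is a ketone carbon with O2 as its carbonyl oxygen. The two ends of the chain carry different alkyl groups, an ethyl group on C6 and a methyl group on C9. Reactant and product are therefore isomers, two distinct molecules.

In this class one molecule passes through the saddle point; level, geometries and harmonic frequencies: B3LYP-D3(BJ)/def2-SVP; an ideal gas, 298.15 K, 1 atm; barriers count from the reactant at its lowest located minimum. From electronic to Gibbs free energy a barrier adds three changes: zero-point energy, thermal enthalpy, and entropy times minus the temperature. 15.4 kcal/mol in electronic energy, 15.6 kcal/mol in free energy: a correction of +0.2 kcal/mol. One molecule keeps its translation and nearly all its rotation: the entropy term alone comes to +1.3 kcal/mol. 213 reactions of the class are counted: their median correction is +0.7 kcal/mol, and four of five run from -0.2 kcal/mol to +1.6 kcal/mol; here it lies inside that range. What to try on a further reaction of the class: add 0.7 kcal/mol, allow a margin of 0.9 kcal/mol; at least four cases in five stayed inside that. For this reaction the sum is 16.1 kcal/mol, the computed barrier 15.6 kcal/mol: a gap of 0.5 kcal/mol, inside the margin.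

How often such an estimate holds was counted on some computed cases of the class; for further cases it may hold less often.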